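Seeing the two structures, the forecaster thought of a cycloaddition in which both new carbon-carbon bonds would close in one transition state, though unevenly.

The drawn molecules are quickly described: partner A is `Br[c:8]1[cH:9][cH:4][cH:1]o1`, which bears C1, C4, C8 and C9, and partner B is `[CH2:5]=[C:6](Cl)C(=O)OC`, which bears C5 and C6. Partner A is a five-membered ring with one oxygen, and its bromine stands on C8, next to that oxygen. C1, on the other side of the oxygen, carries a hydrogen. In partner B the methylene end is C5, while C6 carries both the chlorine and the ester group. In the product, `COC(=O)[C@:6]1(Cl)[CH2:5][C@@:8]2(Br)[CH:9]=[CH:4][C@@H:1]1O2`, C8-C5 forms and C1-C6 forms, and the oxygen bridges the new six-membered ring.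

The forecaster reasoned that the ester group and the chlorine polarise partner B and that the methylene end C5 would carry the big frontier lobe. The bond from C8 to that carbon should then be the one further along at the transition state. The forecaster argued that C6 is turning into a fully substituted carbon with a small orbital coefficient, so its bond to C1 was expected to trail. On the energy side, the forecaster judged that the bromine would make partner A a poorer diene and that the groups on partner B would make it a good acceptor. It reasoned that giving up the ring's special stability should keep the climb demanding. The forecaster thought the reaction would release only a limited amount of heat, so the transition state should be central.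

Now to the optimised saddle point, where the reacting atoms form a ring of six atoms in the exo arrangement, with the ester carbonyl group s-cis to the C5-C6 double bond. The bond at the brominated carbon comes out with a C8-C5 distance of 1.92 Å at the transition state. The forecast of 2.15 Å for C8-C5 was 0.23 Å too long. At the other end of the ring the structure shows a C1-C6 distance of 2.45 Å. For this second contact, the forecast of 2.45 Å for C1-C6 was exactly right, which counts as a hit.

How far along are the two bonds? A word on definitions comes before the answer: by bond order is meant the Wiberg bond order in the IAO basis, by charge the IAO charge, at B3LYP-D3(BJ)/def2-SVP. By that measure, C8-C5 has made 57% of its change in bond order at the transition state, and C1-C6 has made 28% of its change in bond order. Over the pair, the two forming bonds have made 42% of their change in bond order on average. On where the saddle point lies along the way: the blind forecast that the transition state would be central holds: this is a central transition state.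

That leaves the energies, and the convention is this: what follows is enthalpy at ωB97M-V/def2-TZVP on geometries from B3LYP-D3(BJ)/def2-SVP in the gas phase wherever nothing else is named, with each barrier counted from the separated molecules. The overall change is a reaction energy of -15.1 kcal/mol in enthalpy between the separate, relaxed molecules of the two sides at ωB97M-V/def2-TZVP//B3LYP-D3(BJ)/def2-SVP in the gas phase. The climb itself comes out of the calculation as a 19.2 kcal/mol barrier in enthalpy above the separated molecules at ωB97M-V/def2-TZVP//B3LYP-D3(BJ)/def2-SVP in the gas phase. Set against that figure, the blind forecast of 22.5 kcal/mol for the barrier in enthalpy above the separated molecules at ωB97M-V/def2-TZVP//B3LYP-D3(BJ)/def2-SVP in the gas phase was 3.3 kcal/mol too high.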